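In `CC(C)[C:6](=[CH2:7])[CH2:4][N:8]=[N+:1]=[N-:9]>>CC(C)[C:6]([CH2:7][N:9]=[N+:1]=[N-:8])=[CH2:4]` the bond N9-C7 has to form and N8-C4 has to break. The azide leaves C4 through N8 and arrives at C7 through N9, with N1 in the middle of the chain of three nitrogens on both sides. In the allyl part, C4-C6 rises to a double bond and C6-C7 drops to a single bond. The isopropyl group stays on C6. As drawn, from left to right, this step is a [3,3]-sigmatropic shift of an allylic azide (Winstein rearrangement). The molecules on the two sides of this step are the same, though atoms have changed places: the step is degenerate.

Several questions stay open once the structures are read. How high is the saddle point, and from which point is that height counted? What do other levels of theory and other media make of it? Where does the step lead?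

How high is the saddle point? One convention comes first: what follows is electronic energy at ωB97M-V/def2-TZVP on geometries from B3LYP-D3(BJ)/def2-SVP in the gas phase, with each barrier counted from the reactant at its lowest located minimum, wherever nothing else is named. On that footing, the calculation gives a barrier of 27.6 kcal/mol at ωB97M-V/def2-TZVP//B3LYP-D3(BJ)/def2-SVP in the gas phase, in electronic energy, above the reactant at its lowest located minimum.

Is there a second starting point for the count? The path has a minimum at its reactant end, and that minimum is a starting point of its own. The saddle point then stands at a barrier of 27.1 kcal/mol at ωB97M-V/def2-TZVP//B3LYP-D3(BJ)/def2-SVP in the gas phase, in electronic energy, above the minimum at the reactant end of the path.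

What do other levels of theory make of the same structures? Four levels can be set against one another, and on the geometries optimised at B3LYP-D3(BJ)/def2-SVP, the saddle point's and those of the minima on both sides, the barrier in electronic energy above the reactant at its lowest located minimum in the gas phase comes to 25.0 kcal/mol at B3LYP-D3(BJ)/def2-SVP, 21.9 kcal/mol at B3LYP-D3(BJ)/6-31G(d), 28.0 kcal/mol at M06-2X/def2-TZVP and 27.6 kcal/mol at ωB97M-V/def2-TZVP.

How far do two of these sit from the level of the geometries? For the first, with B3LYP-D3(BJ)/def2-SVP as the reference, B3LYP-D3(BJ)/6-31G(d)//B3LYP-D3(BJ)/def2-SVP gives a barrier, counted from the reactant at its lowest located minimum, that is 3.1 kcal/mol lower, in electronic energy in the gas phase. For the second, with B3LYP-D3(BJ)/def2-SVP as the reference, M06-2X/def2-TZVP//B3LYP-D3(BJ)/def2-SVP gives a barrier, counted from the reactant at its lowest located minimum, that is 3.0 kcal/mol higher, in electronic energy in the gas phase.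

Does a surrounding medium change the height? The calculation has four answers, from two solvents with two models each. One solvent comes first: the barrier, counted from the reactant at its lowest located minimum, falls by 1.7 kcal/mol on the way from the gas phase into a conductor-like polarizable continuum model of acetonitrile, at B3LYP-D3(BJ)/def2-SVP, in electronic energy. Its second model gives the companion case: the barrier, counted from the reactant at its lowest located minimum, falls by 2.4 kcal/mol on the way from the gas phase into the SMD (solvation model based on density) continuum model of acetonitrile, at B3LYP-D3(BJ)/def2-SVP, in electronic energy. The other solvent comes next: the barrier, counted from the reactant at its lowest located minimum, moves by 0.9 kcal/mol on the way from the gas phase into a conductor-like polarizable continuum model of toluene, at B3LYP-D3(BJ)/def2-SVP, in electronic energy: the two values count as about the same. Its second model completes the set: the barrier, counted from the reactant at its lowest located minimum, falls by 1.5 kcal/mol on the way from the gas phase into the SMD (solvation model based on density) continuum model of toluene, at B3LYP-D3(BJ)/def2-SVP, in electronic energy.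

Where does the step lead? The step has a 0.0 kcal/mol reaction energy at ωB97M-V/def2-TZVP//B3LYP-D3(BJ)/def2-SVP in the gas phase, in electronic energy, between the minima at the two ends of the path. The path shows a -0.1 kcal/mol reaction energy at B3LYP-D3(BJ)/def2-SVP in the gas phase, in electronic energy, between the minima at the two ends of the path.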